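How high is the barrier of `N(/N=C/c1cnn(-c2ccccc2)[c:9]1[Cl:5])C(=O)Cn1c2cc(c(cc2nc1C1CCNCC1)Cl)Cl.n1ccc[n-:7]1>>C1CNCCC1c1nc2c(cc(Cl)c(Cl)c2)n1CC(N/N=C/c1[c:9](-[n:7]2cccn2)n(nc1)-c1ccccc1)=O.[Cl-:5]`, and how long are the two changing bonds at the saddle point?

The forecaster reasoned that the ring around C9 would be poorly activated. As drawn, the step is an attack by an anionic nucleophile on a halogen-bearing aromatic carbon. Let us read the structures with care. C9 carries the chlorine Cl5 and is bonded to the ring nitrogen that bears the phenyl group and to the ring carbon that bears the side chain. N7 is the charged nitrogen of the pyrazolide. In the products C9-N7 is a new bond and C9-Cl5 is lost, which leaves chloride as the other product.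

Now let us follow the forecast patiently. The forecaster argued that the side chain could take up some negative charge, but that it would be a weak acceptor. It reasoned that a five-membered azole would be electron rich and would give an addition intermediate little stabilisation. The pyrazolide was expected to be a delocalised, fairly weak anion. It expected the pyrazolide to bind strongly in the gas phase to the acidic hydrazide proton or the piperidine proton. The forecaster reasoned that giving up much of this binding to reach C9 would raise the barrier. The forecaster thought the large substrate could carry charge well, and that chloride departure would help. From these effects the forecaster inferred one figure for the barrier.

The forecaster expected C9-Cl5 to be clearly stretched at the saddle point. It reasoned that attack on a poorly activated ring would have to be fairly advanced before charge could be released, so C9-N7 should be somewhat longer than in the product.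

Now we can turn to the calculation. The neural network potential OrbMol v2 gave both energies and geometries. Barriers start from the partners' complex, in gas-phase electronic energy. The computation gives a barrier of 18.9 kcal/mol. The blind forecast of 24.0 kcal/mol for the barrier was 5.1 kcal/mol too high. The whole step comes with a -36.4 kcal/mol reaction energy between the path's two minima, the products lying together as one complex. The barrier is counted from a single conformer and arrangement of the partners, and a lower one may exist.

Next come the two changing bonds. The charges and the Wiberg bond orders are those of GFN2-xTB. The saddle point carries C9-N7 with a bond order of 0.37 in the transition state and C9-Cl5 with a bond order of 0.96. Take the chlorine side now. The reactant has a C9-Cl5 length of 1.70 Å at the path's reactant end, and the saddle point has a C9-Cl5 separation of 1.74 Å at the saddle point. The guess of 2.10 Å for C9-Cl5 was 0.36 Å too long. On the side of the incoming nitrogen, the product shows a C9-N7 length of 1.40 Å at the path's end, and the saddle point shows C9-N7 measuring 2.01 Å in the transition state. The guess of 1.80 Å for C9-N7 came out 0.21 Å too short. The potential imitates ωB97M-V in def2-TZVPD. To match DFT on similar steps, the energy of the saddle point was lowered by three tenths of a kcal/mol.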